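Question: for the fragmentation of `CC(C)C(C)(O)C(N)=O` into `CC(C)=C(C)O` and `NC=O`, what did a blind forecast say about the barrier, the lengths of the changing bonds and the position of the transition state, and what does the calculation say on each item?

The forecaster could see the drawn structures, the list of bonds that change, and the level and medium of the calculation. It could see no number of the calculation. With labels the step is `C[C:5](O)([C:9](N)=O)[CH:6](C)C>>C[C:5](O)=[C:6](C)C.N[CH:9]=O`. In the reactant C5 carries a methyl group, the hydroxyl group, the amide carbon C9 and the carbon C6. C6 carries two methyl groups and the hydrogen H6. Between reactant and products C5-C9 breaks, C6-H6 breaks and C9-H6 forms. C5-C6 rises to a double bond, which gives the enol, and C9 with H6 gives the second product. The reacting atoms C5, C6, H6 and C9 form a ring of four atoms at the transition state.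

The forecaster reasoned that no lone pair and no pi system would help to relay the hydrogen within that small ring. It expected a very high barrier for a step of this type. The forecaster thought that several groups should soften it. In the forecaster's view the hydroxyl group on C5 could stabilise positive character there as the amide carbon departs. The forecaster argued that the departing fragment could carry acyl anion or radical character with some help from its amino group. It also expected the substituents on C5 and C6 to weaken the carbon-carbon bond that breaks. The forecaster concluded that the barrier should lie somewhat below the top of the range for eliminations of this kind. For the geometry the forecaster pictured the carbon-carbon bond as largely broken and strongly stretched. It expected the new bond from the amide carbon to the hydrogen to be only partly formed. The forecaster judged that a heavy-atom bond mostly cleaved and a hydrogen transfer under way should mean a late transition state.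

The RGD1 data set gives the saddle point and the energies: electronic energies at B3LYP-D3/TZVP in the gas phase, each side as the set optimised it, each molecule on its own. Ours, on the set's geometries, are the bond orders (Wiberg, IAO basis) and the IAO charges, at B3LYP-D3(BJ)/def2-SVP. The set assigned the saddle point to this reaction with a trained classifier, and it reports no path followed from it at a DFT level.

The geometry of the four-membered ring comes before the energies. For the hydrogen and the amide carbon the optimised saddle point has a C9-H6 distance of 1.21 Å at the transition state. On this length, the forecast of 1.50 Å for C9-H6 is 0.29 Å longer than the calculated value. Across the hydrogen's two bonds, C6-H6 at the transition state, 1.73 Å, is longer than C9-H6, 1.21 Å. The carbon-carbon bond that breaks shows a C5-C9 distance of 1.67 Å at the transition state. The forecast of 2.40 Å for C5-C9 is 0.73 Å longer than the calculated value.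

The bond orders say how far each bond has changed. For the hydrogen's two bonds, C6-H6 has made 80% of its change in bond order, and C9-H6 has made 75% of its change in bond order. For the carbon-carbon bond, C5-C9 has made 20% of its change in bond order. In the same picture the bond order of C6-H6 at the transition state, 0.19, is smaller than that of C5-C9, 0.73. Over all three, on average the three forming and breaking bonds stand at 58% of their change in bond order at the transition state. As to the position of the saddle point, the blind forecast that the transition state would be late does not hold: this is a central transition state.

Now the energies. The step has a 24.8 kcal/mol reaction energy. The back reaction has a reverse barrier above the separate products that comes to 62.1 kcal/mol. In the forward direction the calculation finds an 87.0 kcal/mol barrier above the reactant. Regarding that height, the blind forecast of 88.0 kcal/mol for the barrier lies 1.0 kcal/mol over the calculated value and counts as a hit.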